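What could the forecaster see? It saw the structures, the bonds that change, the level and the medium. What could it not see? It had no number of the calculation. I look at the same drawing: `[C@H]1([C@H]([C@H]2[C@@H](CCCC2)C1)/C=C\C=C\[C@H]1[C@H]2[C@H](C[C@H]1[NH2+:1][C@](Oc1ccccc1)([O-:7])OC(C)(C)C)CCCC2)N.c1cc[c:6](=[O:3])[nH:5]c1>>C1CC[C@@H]2[C@@H](C1)C[C@H](N)[C@H]2/C=C\C=C\[C@@H]1[C@H]([NH:1][C@](OC(C)(C)C)(Oc2ccccc2)[OH:7])C[C@@H]2CCCC[C@@H]12.[c:6]1([OH:3])[n:5]cccc1`.

The change drawn is a proton relay through 2-pyridone which converts a zwitterionic tetrahedral adduct into the neutral form.

I read the structures. In the substrate the tetrahedral carbon bears a tert-butoxy group, a phenoxy group, O7 and N1. O7 carries a formal minus charge. N1 carries a formal plus charge and holds H1. The pyridone holds H5 on N5, and O3 is double-bonded to C6. Two bonds form, O7-H5 and H1-O3. Two bonds break, N1-H1 and N5-H5.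

Now the forecast. The forecaster reasoned that O7 was a very strong base. It reasoned that N1 carried a strongly acidic hydrogen. It expected neutralising both charges to be strongly downhill despite the cost of losing the pyridone's preferred tautomer. The forecaster concluded that the transition state should be early. It pictured one concerted but asynchronous event. The forecaster reasoned that the transfer to O7 would come first because O7 was the hungriest site. It thought H1 would go only once negative charge developed on O3. It expected O7-H5 to sit not far beyond a shared position at the transition state. It expected N1-H1 to be stretched only moderately from its normal value. The forecaster judged that the barrier would be mostly the cost of reorganising the ring of the relay and compressing the heavy-atom distances.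

Now the calculation.

The source of the geometries and energies is a neural network potential named OrbMol v2. For the energies, the scale is gas-phase electronic energy, from the starting minimum; at the reactant end the molecules lie together as a single complex.

I begin with the balance of the step, a reaction energy of -2.9 kcal/mol from the first minimum to the last, where the products lie together as one complex. Next I ask how high the saddle point stands. The climb comes out as a barrier of 4.7 kcal/mol. The blind guess of 3.5 kcal/mol for the barrier lay 1.2 kcal/mol too low. The start is one located arrangement of the partners, in one conformer, which need not be the lowest.

I take H5 now. In the reactant it sits on N5, with N5-H5 of length 1.05 Å at the reactant end. The saddle point shows N5-H5 measuring 1.34 Å in the transition structure. On the oxygen side, the product holds O7-H5 at 0.99 Å at the path's product end, and the saddle point holds O7-H5 at 1.16 Å in the transition structure. The guess of 1.22 Å for O7-H5 ended up 0.06 Å too long.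

I want the same picture in bond orders. GFN2-xTB supplied the Wiberg bond orders. For H5 the calculation returns an N5-H5 bond order of 0.38 at the saddle point and an O7-H5 bond order of 0.49.

Now O3, which bears the former H1 in the product. The product has H1-O3 at 1.00 Å at the path's product end. The saddle point has H1-O3 at 1.42 Å at the transition state and an H1-O3 bond order of 0.24. Its bond to C6 shows an O3-C6 bond order of 1.38.

That leaves N1-H1. The saddle point carries an N1-H1 bond order of 0.65. The reactant has N1-H1 of length 1.05 Å at the start of the path, and the saddle point has an N1-H1 distance of 1.13 Å in the transition state. The forecast of 1.14 Å for N1-H1 turned out 0.01 Å too long. The potential aims to copy ωB97M-V with def2-TZVPD. The energy of the saddle point was lowered by three tenths of a kcal/mol, a shift fitted to DFT on steps of this kind. The electronic energies include no zero-point energy, and a hydrogen moves in this step.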